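`C[C@@H:8]1[C:3](=O)[CH:5]=[C:4]1c1c(F)c(F)c(F)c(F)c1F>>C/[CH:8]=[C:4](/c1c(F)c(F)c(F)c(F)c1F)[CH:5]=[C:3]=O`

`C[C@H:8]1[C:3](=O)[CH:5]=[C:4]1c1ccccc1F>>C/[CH:8]=[C:4](/c1ccccc1F)[CH:5]=[C:3]=O`

Taken from left to right as drawn, the one reaction is an electrocyclic ring opening of a cyclobutenone to a vinylketene and so is the other.

One group is changed between the two structures: the aryl ring on C4. In the pentafluorophenyl member that ring carries five fluorines, one on each ring carbon apart from the carbon bonded to C4. In the 2-fluorophenyl member it carries one fluorine, on a ring carbon next to the carbon bonded to C4, and hydrogens on the remaining four positions.

Each left-hand side is a cyclobutenone, a four-membered ring. Its ring atoms run C3, C5, C4, C8 and back to C3, with the carbonyl oxygen on C3 and the methyl group on C8. Each right-hand side is a vinylketene, an open chain running from the methyl group through C8, C4, C5 and C3 to the oxygen.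

The bond changes are the same for both members. C3-C8 breaks, so the ring is gone. C3-C5 rises to a double bond, C4-C8 rises to a double bond, and C5-C4 drops to a single bond.

On both sides the changed group is bonded directly to C4, an atom whose bonds change. The fluorines are further off, on the ring carbons of that group.

Lower means more negative or less positive, and a lower member is named only where the two differ by more than 1.0 kcal/mol; neither the kind of energy nor the medium changes: each number is an electronic reaction energy in the gas phase; either member's reaction energy is a difference between the reactant and the product, each at its lowest located minimum: right-hand side less left-hand side; the four numbers rest on the structures optimised at B3LYP-D3(BJ)/def2-SVP.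

At M06-2X/def2-TZVP, -0.6 kcal/mol is computed as the reaction energy of the pentafluorophenyl member, 0.7 kcal/mol as that of the 2-fluorophenyl member: the pentafluorophenyl member is lower in reaction energy by 1.3 kcal/mol.

The pentafluorophenyl member's reaction energy at ωB97M-V/def2-TZVP amounts to 1.3 kcal/mol, the 2-fluorophenyl member's to 2.6 kcal/mol, so that the pentafluorophenyl member lies 1.3 kcal/mol lower.

The 2-fluorophenyl member's reaction energy less the pentafluorophenyl member's equals the energy of an exchange on paper, in which the 2-fluorophenyl member's reaction runs forwards and the pentafluorophenyl member's backwards.

The step from M06-2X/def2-TZVP to ωB97M-V/def2-TZVP changes the reaction energy of the pentafluorophenyl member by +1.9 kcal/mol and that of the 2-fluorophenyl member by +1.9 kcal/mol: the difference stays at +1.3 kcal/mol, the same to the tenth.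

The count for this class covers 350 pairs built from 307 reactions: the median shift of a reaction energy is 2.4 kcal/mol in size, the median change of a difference 0.3 kcal/mol; eight in ten differences change by 0.6 kcal/mol or less; for the 247 pairs that can be ranked at M06-2X/def2-TZVP, the ranking at ωB97M-V/def2-TZVP is the same in 229, reversed in none and too close to call in 18; this pair was itself counted.

In the case of one more pair from this class, take the difference at ωB97M-V/def2-TZVP to be its value at M06-2X/def2-TZVP: within 0.6 kcal/mol of that value eight times out of ten; in 229 of the 247 ranked pairs the lower member stays the same; single reaction energies are shifted at least twice as much, 2.4 kcal/mol against 0.3 kcal/mol in the median; the counts compare one setting with the other and give no verdict on either level.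

The rule holds exactly here: the difference is the same to the tenth at both settings; the pentafluorophenyl member stays the lower member, at M06-2X/def2-TZVP and at ωB97M-V/def2-TZVP.

How often such an estimate holds was counted on some computed cases of the class; for further cases it may hold less often.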